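`CC(C)C(C)(C)[C:5]#[CH:6].C[S:3][OH:4]>>CC(C)C(C)(C)[C:5](=[CH2:6])[S@@:3](C)=[O:4]`

`CC(C)(c1cccc(Cl)c1)[C:5]#[CH:6].C[S:3][OH:4]>>CC(C)(c1cccc(Cl)c1)[C:5](=[CH2:6])[S@@:3](C)=[O:4]`

As drawn, from left to right, either reaction is a syn addition of a sulfenic acid to an alkyne over five centres, giving the vinyl sulfoxide.

The single change between the two structures is one substituent on the alkyne: an isopropyl group in the isopropyl member, a 3-chlorophenyl group in the 3-chlorophenyl member. Each alkyne is terminal. C6 is the terminal carbon and carries one hydrogen of its own. C5 is the internal carbon, and its other neighbour is a quaternary carbon bearing two methyl groups and the varied group. The varied group is therefore attached to the neighbour of C5 and to no reacting atom. In the 3-chlorophenyl member, the chlorine stands meta to the ring carbon bonded to the quaternary carbon. The partner in both reactions is methanesulfenic acid, in which S3 carries a methyl group and O4, and O4 carries H4. In both reactions the bonds C6-H4 and C5-S3 form, and O4-H4 breaks. The triple bond C5-C6 of the alkyne is a double bond in the product, and the single bond S3-O4 becomes a double bond. In each product, C6 is a methylene end, holding the former H4 beside its own hydrogen. C5 holds S3 and the quaternary carbon, and S3 is the sulfoxide sulfur, bonded to C5, its methyl group and O4.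

The kind of energy and the medium stay the same throughout: electronic energy, in the gas phase; gaps of 1.0 kcal/mol or less are left uncalled; both levels use one set of geometries, optimised at B3LYP-D3(BJ)/def2-SVP; a barrier means, for both members, the height above the separated molecules. The isopropyl member's barrier stands at 15.6 kcal/mol and the 3-chlorophenyl member's at 14.0 kcal/mol at B3LYP/def2-SVP; the gap is 1.6 kcal/mol, and the lower barrier is the 3-chlorophenyl member's. For the isopropyl member the barrier at B3LYP-D3(BJ)/def2-SVP is 7.1 kcal/mol, for the 3-chlorophenyl member it is 3.2 kcal/mol: the 3-chlorophenyl member has the lower barrier, by 3.9 kcal/mol. Set against B3LYP/def2-SVP, B3LYP-D3(BJ)/def2-SVP moves the isopropyl member's barrier by -8.5 kcal/mol and the 3-chlorophenyl member's by -10.8 kcal/mol: the gap (the 3-chlorophenyl member's barrier less the isopropyl member's) goes from -1.6 kcal/mol to -3.9 kcal/mol and so moves by 2.3 kcal/mol. Over 212 counted pairs, made of 169 reactions of this class, the same change of level moves a barrier by 6.9 kcal/mol in the median and a pair's gap by 0.5 kcal/mol, sizes without sign; eight of ten gaps move by 1.2 kcal/mol or less; the order that is called at B3LYP/def2-SVP, in 98 pairs, stands at B3LYP-D3(BJ)/def2-SVP in 79, is turned round in none and is too close to call in 19; this pair is one of those counted. If a further pair of this class is in question, carry the gap over from B3LYP/def2-SVP to B3LYP-D3(BJ)/def2-SVP unchanged and allow 1.2 kcal/mol, which covers eight cases of ten; the barriers themselves move at least twice as far: 6.9 kcal/mol in the median against 0.5 kcal/mol; the 1.2 kcal/mol comes from the spread of the gaps' moves and says nothing of the error of either level. Here the gap moves by 2.3 kcal/mol, which is beyond the allowance of 1.2 kcal/mol; the pair's order holds: the 3-chlorophenyl member has the lower barrier at B3LYP/def2-SVP and at B3LYP-D3(BJ)/def2-SVP.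

How often such an estimate holds was counted on some computed cases of the class; for further cases it may hold less often.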